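How far does the barrier of this step move between two kinds of calculation, and what do I allow for on a next step like it?

Start from what sits at the reacting atoms in `Cl[C:1]([CH:5]=[CH2:6])=[CH2:7].C[CH:2]=[S:8]>>C[C@@H:2]1[CH2:7][C:1](Cl)=[CH:5][CH2:6][S:8]1`. As drawn, from left to right, this step is a hetero-Diels-Alder reaction of a diene with a thiocarbonyl compound. The diene `[CH2:6]=[CH:5][C:1](=[CH2:7])Cl` carries chlorine on C1, an inner carbon, and C1 stands right next to the methylene end C7. The other end, C6, is a methylene too, and C5 beside it bears a hydrogen. In `C[CH:2]=[S:8]`, C2 bears a methyl group and a hydrogen and is doubly bonded to the sulfur S8. Two bonds form, C7-C2 and C6-S8. C1-C5 rises to a double bond, while C7-C1 drops to a single bond, C5-C6 drops to a single bond, and C2-S8 drops to a single bond. New in the product is a six-membered ring holding sulfur, with chlorine on its double bond and C2 a stereocentre bearing the methyl group.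

Geometries from B3LYP-D3(BJ)/def2-SVP; on them electronic energies in the gas phase, barriers from the separated molecules. 4.9 kcal/mol at B3LYP-D3(BJ)/def2-SVP, 10.9 kcal/mol at ωB97M-V/def2-TZVP: this step's barrier moves by +6.0 kcal/mol between the two. The median move among 148 steps of its class computed alike is +6.1 kcal/mol; eight of ten of those steps lie between +3.9 kcal/mol and +7.2 kcal/mol: this step lies inside that span. On a next step computed alike the B3LYP-D3(BJ)/def2-SVP barrier and the class's median together estimate the barrier that ωB97M-V/def2-TZVP would give, allowance 2.2 kcal/mol: for eight of ten or more of the counted steps the allowance was enough. With nothing added this step's barriers at B3LYP-D3(BJ)/def2-SVP and at ωB97M-V/def2-TZVP lie 6.0 kcal/mol apart; counting the median in, the sum is 11.0 kcal/mol, the distance 0.1 kcal/mol: within the allowance. This step is not among the 148 steps counted.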